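The forecaster saw the structures, the bonds that change, the level and the medium, and it saw no number of the calculation. The reaction as drawn is `C([C@]1(OC(N[c:4]2[cH:2][cH:8]c(cc12)-n1ncnc1)=O)C(F)(F)F)NC(=O)c1ccc(F)cc1.[CH3:5]>>C(=O)(NC[C@@]1(C2[C:4]([C@H:2]([CH:8]=C(n3cncn3)C=2)[CH3:5])NC(O1)=O)C(F)(F)F)c1ccc(F)cc1`. C5 is the carbon of the methyl radical. C2 is a ring carbon bearing one hydrogen, and it is bonded to C4 and C8. C4 carries the ring nitrogen of the carbamate. In the product, C2-C5 is a new bond, C4-C2 and C2-C8 are drawn as single bonds, and the unpaired electron is drawn on C4.

The step is an attack of a small carbon radical at a carbon of a six-membered aromatic ring.

The forecaster pictured a ring radical with the unpaired electron shared over C4, C8 and the carbon para to C2. It expected the carbamate nitrogen to add some stabilization through its lone pair. The forecaster reasoned that a fairly unselective methyl radical should feel only modest substituent effects. It also reasoned that an attacked carbon bearing only hydrogen should offer little hindrance. The triazolyl group, in its view, should give only mild stabilization. The forecaster concluded that these features should lower the barrier only slightly relative to plain benzene. It argued that the gain of a carbon-carbon sigma bond should outweigh the cost to the aromatic ring. One would expect an exothermic step with an early transition state. The forecaster judged the enthalpic barrier on that picture. The forecaster reasoned that two species combining into one should lose translational and rotational entropy, and that this loss should add to the free energy barrier. It expected a long forming C2-C5 bond at an early transition state.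

The measure is gas-phase free energy (Grimme's treatment of low modes, 1 atm and 298 K), from the separate molecules. The origin of energies and geometries is a neural network potential, OrbMol v2.

The overall balance of the step is a reaction energy of -7.4 kcal/mol between the separate, relaxed molecules of the two sides. The calculation gives the addition a barrier of 17.6 kcal/mol. The blind forecast of 17.5 kcal/mol for the barrier lies 0.1 kcal/mol under the calculated value. The barrier rests on a single starting conformer.

The geometry comes next, beginning with the two ring bonds at C2. The reactant has C4-C2 measuring 1.39 Å at the start of the path and C2-C8 measuring 1.38 Å at the path's start. The transition state has C4-C2 at 1.41 Å in the transition state and C2-C8 measuring 1.41 Å at the saddle point. The product has a C4-C2 length of 1.50 Å at the product end of the path, C2-C8 measuring 1.50 Å at the end of the path and C2-C5 measuring 1.54 Å at the path's end. The optimised saddle point shows C2-C5 measuring 2.21 Å at the saddle. The guess of 2.30 Å for C2-C5 is 0.09 Å longer than the calculated value. The potential was fitted to ωB97M-V/def2-TZVPD. The energy of the separated reactants was raised by four tenths of a kcal/mol, to agree with DFT on similar steps.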